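Which bonds change in the step `c1n[cH:4][n:2][n:7][cH:6]1.COc1ccc(C[C:5]#[CH:3])cc1>>COc1ccc(C[c:5]2[cH:4]nc[cH:6][cH:3]2)cc1.[N:7]#[N:2]`, and how far and which way is its barrier corrected? In the triazine `c1n[cH:4][n:2][n:7][cH:6]1`, C4 bears one hydrogen and stands between N2 and the unlabelled ring nitrogen, and C6 bears one hydrogen and stands between N7 and the unlabelled ring carbon. N2 and N7 are bonded to each other and carry no hydrogen. In the alkyne `COc1ccc(C[C:5]#[CH:3])cc1`, C3 is the terminal carbon with its hydrogen, and C5 is the internal carbon, which bears a methylene group linked to a benzene ring with a methoxy group in the para position. As drawn, from left to right, this step is a Diels-Alder reaction of a triazine or pyridazine with an alkyne in which dinitrogen leaves in the same kinetic step. From the saddle point the path followed at this level leads down to the aromatic ring and dinitrogen and passes the bicyclic adduct's geometry without stopping at a minimum. Two carbon-carbon bonds join the molecules: C6-C3 forms at the terminal alkyne carbon, and C4-C5 forms at the internal one. Two ring bonds of the triazine are lost: C6-N7 breaks and N2-C4 breaks. N2 and N7 leave as `[N:7]#[N:2]`, in which N7-N2 is a triple bond. C3-C5, drawn as the triple bond of the alkyne, is a bond of an aromatic ring in the product. That product, `COc1ccc(C[c:5]2[cH:3][cH:6]cn[cH:4]2)cc1`, has a new six-membered ring with one nitrogen, a pyridine, in which C5 bears the methylene group and C3, C4 and C6 each bear one hydrogen. Harmonic frequencies, geometries and energies all come from B3LYP-D3(BJ)/def2-SVP, gas phase; both barriers are heights above the separated molecules; throughout this class two molecules meet at the saddle point. No vibration is ever at rest; what all of them keep at absolute zero is the zero-point energy, and its change enters the barrier. On this step a correction of +1.0 kcal/mol links the electronic barrier, 17.8 kcal/mol, to the barrier with zero-point energy, 18.8 kcal/mol. Over 296 counted steps of the class: a median correction of +0.8 kcal/mol, +0.5 kcal/mol to +1.1 kcal/mol for four in five; this step's correction lies inside that range. Expect a further step's barrier with zero-point energy to be its electronic barrier plus 0.8 kcal/mol, with a margin of 0.3 kcal/mol, as in at least four of five counted steps of the class. The rule's answer for this step is 18.6 kcal/mol, the calculated barrier 18.8 kcal/mol; they part by 0.2 kcal/mol: inside the margin.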